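`CC(C)[C@@H:5]1[C:8](=O)[CH:9]=[C:6]1C(F)(F)F`

Both reactions open the same four-membered ring, made of C5, C8, C9 and C6. C8 carries the carbonyl oxygen, C6 carries the trifluoromethyl group, a double bond joins C6 and C9, and C5 bears one hydrogen beside the group that varies. With isopropyl on C5 the reaction is drawn as `CC(C)[C@@H:5]1[C:8](=O)[CH:9]=[C:6]1C(F)(F)F>>CC(C)/[CH:5]=[C:6](/C(F)(F)F)[CH:9]=[C:8]=O`; with trimethylsilyl on C5 it is drawn as `C[Si](C)(C)[C@H:5]1[C:8](=O)[CH:9]=[C:6]1C(F)(F)F>>C[Si](C)(C)/[CH:5]=[C:6](/C(F)(F)F)[CH:9]=[C:8]=O`. The drawings give the same bond changes for both members. C8-C5 breaks, C8-C9 rises to a double bond, C6-C5 rises to a double bond and C9-C6 drops to a single bond. The ring opens to a chain in which C8 is the middle carbon of a ketene, and the trifluoromethyl group stays on C6.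

The one change stands directly on a reacting atom: C5 gives up its bond to C8 and keeps the varied group. Carbon is attached to C5 in the isopropyl member, silicon in the trimethylsilyl member. Questions open from there. What does this exchange at C5 do to the barrier? How long is C8-C5 at the saddle point in each member? Where along the path does each saddle point stand? Where on the energy scale does each ring opening end?

For the energies, barriers are counted from the minimum at the reactant end of the path; unless something else is named they are given in electronic energy, in the gas phase, at ωB97M-V/def2-TZVP//B3LYP-D3(BJ)/def2-SVP. For the exchange at C5, the calculation finds that from the trimethylsilyl member to the isopropyl member the barrier in electronic energy above the minimum at the reactant end of the path at ωB97M-V/def2-TZVP//B3LYP-D3(BJ)/def2-SVP in the gas phase goes up by 6.5 kcal/mol, from 24.9 kcal/mol to 31.4 kcal/mol.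

The bond that breaks at C5 is the next to examine. C8-C5 at the transition state of the trimethylsilyl member, 2.15 Å, and that bond at the transition state of the isopropyl member, 2.14 Å, are about the same. For the bonds of the ring, bond orders are Wiberg bond orders in the IAO basis, at B3LYP-D3(BJ)/def2-SVP. Where along the path does each saddle point stand? The transition state is central in both members.

The ends of the two paths come next. The reaction energy in electronic energy between the minima at the two ends of the path at ωB97M-V/def2-TZVP//B3LYP-D3(BJ)/def2-SVP in the gas phase for the isopropyl member, -4.3 kcal/mol, is lower than that for the trimethylsilyl member, -1.5 kcal/mol.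

How far does the barrier depend on the method of the energy? In the calculation, the trimethylsilyl member has a barrier of 22.8 kcal/mol in electronic energy above the minimum at the reactant end of the path at B3LYP-D3(BJ)/def2-SVP in the gas phase for the trimethylsilyl member. The isopropyl member has a barrier of 28.6 kcal/mol in electronic energy above the minimum at the reactant end of the path at B3LYP-D3(BJ)/def2-SVP in the gas phase for the isopropyl member.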